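Follow the step `CC(C)(C)[C:5]#[N+:4][N-:9]C.CC(=O)[C:8]#[CH:1]>>CC(=O)[c:8]1[c:5](C(C)(C)C)[n:4][n:9](C)[cH:1]1` from the reactant end to the product end, and state which bonds change, where the transition state lies and how high the barrier is.

Two bonds have to be made, C5-C8 and N9-C1, and the drawing shows no bond that has to be broken outright. In `C[N-:9][N+:4]#[C:5]C(C)(C)C` the chain runs from C5, which carries the tert-butyl group, through N4 to N9, which carries the methyl group. C5 and N4 share a triple bond; N4 bears the positive formal charge and N9 the negative one. In `[CH:1]#[C:8]C(C)=O` C8 and C1 share a triple bond; C8 carries the acetyl group and C1 carries a hydrogen. The new bonds therefore join the carbon end of the chain to the acetyl-bearing carbon, and the methyl-bearing nitrogen to the hydrogen-bearing carbon. The product `CC(=O)[c:8]1[cH:1][n:9](C)[n:4][c:5]1C(C)(C)C` holds a five-membered ring. In that ring N4 stands bonded to N9 and C5, C8 to C5 and C1, and the formal charges of the chain are gone. The triple bonds C5-N4 and C8-C1 of the two reactants are drawn as ring bonds in the product.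

The step drawn here, read from left to right, is a 1,3-dipolar cycloaddition of a nitrile imine to an alkyne.

The energies and bond orders below need their conventions. For energies, unless something else is named, an energy here is an electronic energy at B3LYP-D3(BJ)/def2-SVP in the gas phase, and a barrier is counted from the complex of the two partners. Throughout, bond orders are Wiberg bond orders in the IAO basis.

Where on the path does the transition state lie? 21% of the stretch of the path in which the bonds change lies before the transition state. The two forming bonds have made 15% of their change in bond order at the transition state, on average: by that measure (under 40% early, over 60% late) it is early; where it lies on the way, in per cent of the stretch, is another measure. The path runs in one stage.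

The distances to read at the next point are C5 to C8 and N9 to C1. Once 21% of the stretch of the path in which the bonds change lies behind, the electronic energy at B3LYP-D3(BJ)/def2-SVP in the gas phase has come to 4.8 kcal/mol above the complex of the two partners; C5-C8 measures 2.57 Å (bond order 0.14), N9-C1 measures 2.19 Å (0.27).

How high is the climb to the transition state? The calculation gives a barrier of 4.8 kcal/mol in electronic energy above the complex of the two partners at B3LYP-D3(BJ)/def2-SVP in the gas phase, and beside it stands a barrier of 6.5 kcal/mol in electronic energy above the complex of the two partners at ωB97M-V/def2-TZVP//B3LYP-D3(BJ)/def2-SVP in the gas phase.

The bonds to read at the next point are again C5-C8 and N9-C1, the two new bonds of the ring. Once 74% of the stretch of the path in which the bonds change lies behind, the electronic energy at B3LYP-D3(BJ)/def2-SVP in the gas phase has come to 52.1 kcal/mol below the complex of the two partners; C5-C8 measures 1.84 Å (bond order 0.91), N9-C1 measures 1.47 Å (1.07).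

At 74% of that stretch the path is not yet at its end: the energy there lies 56.6 kcal/mol above the minimum at the product end of the path. The whole step comes out with a -108.7 kcal/mol reaction energy in electronic energy between the minima at the two ends of the path at B3LYP-D3(BJ)/def2-SVP in the gas phase.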